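The propanoyl member: `CCC(=O)c1cccc[c:2]1[O:3]/[C:1](C)=[N:4]/C>>CCC(=O)c1cccc[c:2]1[N:4](C)[C:1](C)=[O:3]`. The methyl member: `Cc1cccc[c:2]1[O:3]/[C:1](C)=[N:4]/C>>Cc1cccc[c:2]1[N:4](C)[C:1](C)=[O:3]`. As drawn, from left to right, either reaction is a Chapman rearrangement.

One group is all that changes between the two structures: the substituent on the ring carbon next to C2 is propanoyl in the propanoyl member and methyl in the methyl member. That ring carbon forms and breaks no bond in the drawn reaction, and C2 does both, so the varied group sits on the neighbour of a reacting atom. The propanoyl group is a ketone carbonyl bonded straight to the ring, with an ethyl group on its other side; the methyl group is a single carbon with three hydrogens. Everything else is shared. Each starting molecule is an aryl imidate: a benzene ring with O3 on C2, O3 bonded to C1, C1 carrying a methyl group and double-bonded to N4, and N4 carrying a methyl group of its own. Note to self on the bonds, same for both members: C2-N4 forms and C2-O3 breaks. O3-C1 rises to a double bond, and C1-N4 drops to a single bond. The products are tertiary amides: N4 stands on the ring at C2, has its methyl group and is bonded to C1, and C1 is now a carbonyl carbon with O3 as its oxygen, plus its methyl group.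

The kind of energy and the level stay the same throughout: electronic energy, at B3LYP-D3(BJ)/def2-SVP; gaps of 1.0 kcal/mol or less are left uncalled; both media are asked on one set of geometries, optimised in the gas phase; the two barriers have one kind of zero: the reactant at its lowest located minimum. In the gas phase the barrier is 33.7 kcal/mol for the propanoyl member and 41.5 kcal/mol for the methyl member: the two lie 7.8 kcal/mol apart, and the propanoyl member has the lower barrier. In a conductor-like polarizable continuum model of acetonitrile the calculation gives 33.2 kcal/mol for the propanoyl member and 39.8 kcal/mol for the methyl member, a gap of 6.6 kcal/mol with the propanoyl member as the lower. The change from the gas phase to the conductor-like model of acetonitrile moves the propanoyl member's barrier by -0.5 kcal/mol and the methyl member's by -1.7 kcal/mol; the gap between the two, counted as the methyl member's barrier less the propanoyl member's, changes from +7.8 kcal/mol to +6.6 kcal/mol, by 1.2 kcal/mol. With 178 pairs of 132 reactions of this class counted, a barrier's move has a median size of 2.1 kcal/mol, a gap's move one of 0.7 kcal/mol, and eight of ten gaps move by no more than 1.6 kcal/mol; of the 99 pairs whose gap is called in the gas phase, the order is kept in the conductor-like model of acetonitrile by 77, turned round by none and too close to call for 22; the count holds this pair too. If a further pair of this class is in question, the gap in the conductor-like model of acetonitrile is usually found within 1.6 kcal/mol of the gap in the gas phase; a single barrier is another matter: its median move, 2.1 kcal/mol, is at least twice the gap's, 0.7 kcal/mol; the 1.6 kcal/mol comes from the spread of the gaps' moves and holds nothing of the error of the continuum model. Worked on this pair: a move of 1.2 kcal/mol, within the 1.6 kcal/mol that eight of ten keep; the pair's order holds: the propanoyl member has the lower barrier in the gas phase and in the conductor-like model of acetonitrile.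

How often such an estimate holds was counted on some computed cases of the class; for further cases it may hold less often.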